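The reactant `CS[C:6](=[S:2])[O:4][C@H:7](C=O)[CH2:3]C(F)(F)F` carries a formyl group and one hydrogen on C7, and O4 links C7 to the thiocarbonyl carbon C6, which also bears a methylsulfanyl group and the doubly bonded sulfur S2. The neighbouring carbon C3 bears a trifluoromethyl group and two hydrogens, one of them H3. With labels on the reacting atoms, the step reads `CS[C:6](=[S:2])[O:4][C@H:7](C=O)[CH2:3]C(F)(F)F>>CS[C:6]([SH:2])=[O:4].O=C/[CH:7]=[CH:3]\C(F)(F)F`. As drawn, from left to right, this step is a Chugaev elimination. Two molecules stand on the product side. One is `CS[C:6](=[O:4])[SH:2]`, in which C6 carries the methylsulfanyl group, the sulfur S2 with H3 attached, and O4 as a carbonyl oxygen. The other is the unsaturated aldehyde `O=C/[CH:7]=[CH:3]\C(F)(F)F`, with the formyl group on C7 and the trifluoromethyl group on C3. The H3-S2 bond is new on the product side: H3 passes from C3 to S2, and the H3-C3 bond breaks. The C7-O4 bond breaks as well, and this parts the two product molecules. C3-C7 rises to a double bond, O4-C6 rises to a double bond, and C6-S2 drops to a single bond. The comparison is of electronic energies in the gas phase; both levels are run on one set of geometries, from B3LYP-D3(BJ)/def2-SVP; each reaction energy is taken between the separate, relaxed molecules of the two sides. From B3LYP-D3(BJ)/def2-SVP to ωB97M-V/def2-TZVP this step's reaction energy goes from 18.4 kcal/mol to 15.6 kcal/mol, a shift of -2.8 kcal/mol. Among the 224 steps counted for this class, the shift has a median of -2.2 kcal/mol, eight of ten from -3.4 kcal/mol to -0.6 kcal/mol; among those counted, this step lies inside that span. As to a further step of the class, the class's rule gives that step's reaction energy at ωB97M-V/def2-TZVP as the one at B3LYP-D3(BJ)/def2-SVP less 2.2 kcal/mol, usually to within 1.6 kcal/mol (how far that span reaches from its median); what the margin covers is the shift's spread among the counted steps, not the error of either level; a margin of more than half the median (1.6 kcal/mol on 2.2 kcal/mol) leaves the sign of the shift settled in eight cases of ten and its size open between -3.4 kcal/mol and -0.6 kcal/mol: what carries over is which way, not how far. This step by the rule: 18.4 kcal/mol less 2.2 kcal/mol comes to 16.2 kcal/mol, against 15.6 kcal/mol at ωB97M-V/def2-TZVP; the difference, 0.6 kcal/mol, is inside the margin; the rule aside, 2.8 kcal/mol separates the value at B3LYP-D3(BJ)/def2-SVP from the value at ωB97M-V/def2-TZVP.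

How often such an estimate holds was counted on some computed cases of the class; for further cases it may hold less often.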